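On the board we have two molecules: an azide whose substituted nitrogen carries a cyanomethyl group, and a vinyl selenide with a methyl group on selenium. The whole step is `N#CC[N:6]=[N+:3]=[N-:5].C[Se][CH:4]=[CH2:9]>>C[Se][C@H:4]1[N:6](CC#N)[N:3]=[N:5][CH2:9]1`. The product as drawn is a ring of five atoms, three nitrogens and two carbons. Two bonds form, N6-C4 and N5-C9. To fix the names, partner A is `N#CC[N:6]=[N+:3]=[N-:5]`, which bears N3, N5 and N6, and partner B is `[CH2:9]=[CH:4][Se]C`, which bears C4 and C9. On the starting side, where the path begins, the two partners lie side by side in one complex.

In e, and in the order reactant end of the path, transition state, product end, the labelled atoms bear these IAO charges, at B3LYP-D3(BJ)/def2-SVP: N6 -0.29, -0.23, -0.11; N3 0.33, 0.18, -0.03; N5 -0.16, -0.14, -0.18; C4 -0.27, -0.24, -0.15; C9 -0.32, -0.29, -0.17.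

N3 is the middle nitrogen of the azide, drawn with a formal positive charge between N6 and N5, and among the labelled atoms N3 has become more negative by 0.15 e on the way to the transition state, more than any other. C4 is the vinyl carbon bonded to selenium and C9 is the methylene end beside it; for the molecule that holds them, the calculation finds that partner B as a whole bears a net charge of +0.11 e at the transition state: it has given up that much negative charge to the other partner.

The Wiberg bond orders (IAO basis, at B3LYP-D3(BJ)/def2-SVP) of the bonds that change, again at the reactant end of the path, the transition state and the product end: N6-C4 0.00, 0.28, 0.98; N5-C9 0.00, 0.40, 1.00; N6-N3 1.51, 1.39, 1.13; C4-C9 1.93, 1.54, 0.99; N3-N5 2.33, 2.09, 1.82.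

The synchronicity at the transition state is 0.83: it is counted only over the bonds that form or break (N6-C4 and N5-C9), not over those that only change their order, and 1 would mean that all of them have gone through the same share of their change in bond order.

N5 is the terminal nitrogen of the azide, and it meets the unsubstituted carbon C9 of the vinyl group; N5-C9 makes up 59% of the stretching of the two forming bonds in the transition state's imaginary mode (395i cm-1): the largest share.

We come back to N3, where both nitrogen-nitrogen bonds of the azide end, and write down the Wiberg orders of an atom's own changing bonds, summed at the reactant end of the path, then at the transition state, then at the product end: N3 (N6-N3 and N3-N5): 3.84, 3.48, 2.95, with a value at the transition state that is neither its lowest nor its highest by as much as 0.10.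

For the five reacting atoms to close their ring at the transition state, the computed cost is a 17.3 kcal/mol barrier in electronic energy above the separated molecules at ωB97M-V/def2-TZVP//B3LYP-D3(BJ)/def2-SVP in the gas phase.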